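`Cl[C:9]#[N+:5][O-:8].FC(F)(F)[N:4]=[CH2:7]>>FC(F)(F)[N:4]1[C:9](Cl)=[N:5][O:8][CH2:7]1`

`Cl[C:9]#[N+:5][O-:8].N#CC[N:4]=[CH2:7]>>N#CC[N:4]1[C:9](Cl)=[N:5][O:8][CH2:7]1`

One class holds both reactions shown: taken from left to right as drawn, either one is a 1,3-dipolar cycloaddition of a nitrile oxide to an imine.

The trifluoromethyl member and the cyanomethyl member have the same nitrile oxide on the left-hand side: chlorine on C9, C9 triply bonded to N5, which bears a positive formal charge, and N5 bonded to O8, which bears a negative one. Beside it stands an imine in which N4 is doubly bonded to the methylene carbon C7. On the right-hand side of each reaction stands one molecule, a five-membered ring that runs N4, C9, N5, O8, C7 and back to N4, with no formal charges. This ring has two bonds that the left-hand side has not: C9-N4 forms and O8-C7 forms. C9-N5, triple on the left, is a double bond on the right, and N4-C7 drops to a single bond. No pair of atoms bonded on the left-hand side is parted on the right. The one group that is changed stands on N4: a trifluoromethyl group in the trifluoromethyl member, a cyanomethyl group in the cyanomethyl member. N4 is an atom whose bonds change, so the group sits directly on such an atom on both sides, on the imine nitrogen on the left and on a ring nitrogen on the right. Within the cyanomethyl group, the cyano group is attached through a methylene carbon, one atom removed from N4.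

Two reaction energies within 1.0 kcal/mol of each other are too close to call; otherwise the more negative one is named as the lower; the structures of reactants and products were optimised once, in the gas phase, and both media use them; either member's reaction energy is a difference between the separate, relaxed molecules of the two sides: right-hand side less left-hand side; what is compared throughout is the electronic reaction energy at B3LYP-D3(BJ)/def2-SVP.

The trifluoromethyl member's reaction energy in the gas phase amounts to -45.7 kcal/mol, the cyanomethyl member's to -47.6 kcal/mol: a difference of 1.9 kcal/mol, and the cyanomethyl member lies lower.

In a conductor-like polarizable continuum model of toluene the trifluoromethyl member shows a reaction energy of -44.7 kcal/mol, the cyanomethyl member one of -48.0 kcal/mol; the difference comes to 3.3 kcal/mol, and the lower value belongs to the cyanomethyl member.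

Subtracting the trifluoromethyl member's reaction energy from the cyanomethyl member's gives the energy of a formal exchange: the cyanomethyl member's reaction forwards, the trifluoromethyl member's backwards.

On going from the gas phase to the conductor-like model of toluene the reaction energy of the trifluoromethyl member shifts by +1.0 kcal/mol, the one of the cyanomethyl member by -0.4 kcal/mol; that takes the difference from -1.9 kcal/mol to -3.3 kcal/mol: a change of 1.4 kcal/mol.

The count for this class covers 79 pairs built from 66 reactions: a pair's difference changes by a median of 0.4 kcal/mol, against 0.4 kcal/mol for a reaction energy alone, both as sizes; in eight pairs out of ten the change is 0.8 kcal/mol or less; a lower member can be named in the gas phase in 66 pairs: in the conductor-like model of toluene the same member is lower in 65, the other in none, and the call is too close in 1; this pair was itself counted.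

On a further pair from this class, take the difference in the conductor-like model of toluene to be its value in the gas phase: within 0.8 kcal/mol of that value eight times out of ten; of the 66 ranked pairs the ranking survives in 65; here the difference is no steadier than a single reaction energy, whose median shift is 0.4 kcal/mol against 0.4 kcal/mol; what is measured is the change of medium, not the error of the continuum model.

In this pair the difference changes by 1.4 kcal/mol, outside the rule's 0.8 kcal/mol; the ranking is the same both times: the cyanomethyl member lies lower in the gas phase and in the conductor-like model of toluene.

How often such an estimate holds was counted on some computed cases of the class; for further cases it may hold less often.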